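`Fc1c(F)c(F)c([C:3]([CH:2]=[C:1]=[O:5])=[O:7])c(F)c1F.CO[C:9]#[CH:6]>>CO[c:9]1[o:7][c:3](-c2c(F)c(F)c(F)c(F)c2F)[cH:2][c:1](=[O:5])[cH:6]1`

`CC[C:3](=[O:7])[CH:2]=[C:1]=[O:5].CO[C:9]#[CH:6]>>CC[c:3]1[o:7][c:9](OC)[cH:6][c:1](=[O:5])[cH:2]1`

Each of the two reactions drawn here, read from left to right, is a [4+2] cycloaddition of an alpha-oxoketene with an alkyne to a 4H-pyran-4-one.

In both the pentafluorophenyl member and the ethyl member, the alkyne partner is methoxyacetylene, `[CH:6]#[C:9]OC`: C9 carries the methoxy group, C6 carries a hydrogen, and the two are joined by the triple bond. The other partner in each is an alpha-oxoketene built on a chain of three carbons. C1 is the ketene carbon, double-bonded to O5 and to C2; C2 carries a hydrogen; C3 is the ketone carbon, double-bonded to O7. Two bonds form in each reaction: O7-C9 joins the ketone oxygen to the methoxy-bearing alkyne carbon, and C1-C6 joins the ketene carbon to the other alkyne carbon. No bond is drawn as breaking. O7-C3 drops to a single bond, C2-C1 drops to a single bond, C3-C2 rises to a double bond, and C9-C6 becomes a double bond.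

The one group that is changed stands on C3: a benzene ring bearing five fluorine atoms in the pentafluorophenyl member, an ethyl group attached through its methylene carbon in the ethyl member. C3 forms no new bond itself, and the group therefore sits on the atom next to O7, a reacting atom. The products are `COc1cc(=O)cc(-c2c(F)c(F)c(F)c(F)c2F)o1` and `CCc1cc(=O)cc(OC)o1`. Each has a six-membered ring with one oxygen and a carbonyl group opposite that oxygen. The ring oxygen has the methoxy-bearing carbon on one side and the carbon with the varied group on the other.

All barriers here are electronic energies in the gas phase; for either member a barrier is the height above the separated molecules; both levels use one set of geometries, optimised at B3LYP-D3(BJ)/def2-SVP; two barriers that lie 1.0 kcal/mol or less apart count as too close to call.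

At M06-2X/def2-TZVP the calculation gives 8.1 kcal/mol for the pentafluorophenyl member and 11.8 kcal/mol for the ethyl member: the pentafluorophenyl member has the lower barrier, by 3.7 kcal/mol.

The pentafluorophenyl member's barrier stands at 7.7 kcal/mol and the ethyl member's at 11.3 kcal/mol at ωB97M-V/def2-TZVP, a gap of 3.6 kcal/mol with the pentafluorophenyl member as the lower.

The change from M06-2X/def2-TZVP to ωB97M-V/def2-TZVP moves the pentafluorophenyl member's barrier by -0.4 kcal/mol and the ethyl member's by -0.5 kcal/mol: the gap (the ethyl member's barrier less the pentafluorophenyl member's) goes from +3.7 kcal/mol to +3.6 kcal/mol and so moves by 0.1 kcal/mol.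

Over 333 counted pairs, made of 229 reactions of this class, barriers move by 0.9 kcal/mol in the median, gaps by 0.3 kcal/mol, each taken without its sign; in eight of ten pairs the gap moves by 0.5 kcal/mol at most; the order that is called at M06-2X/def2-TZVP, in 231 pairs, stands at ωB97M-V/def2-TZVP in 212, is turned round in none and is too close to call in 19; this pair is among those counted.

Should a further pair of this class come up, what the gap is at M06-2X/def2-TZVP serves as the estimate at ωB97M-V/def2-TZVP, and eight of ten stay within 0.5 kcal/mol of that; a barrier by itself moves by 0.9 kcal/mol in the median, at least twice as far as a gap (0.3 kcal/mol); what is counted is what the change of level does to a pair's gap, not the error of either level.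

This pair's gap moves by 0.1 kcal/mol, within the allowance of 0.5 kcal/mol; and the order stands: the lower barrier is the pentafluorophenyl member's at M06-2X/def2-TZVP and at ωB97M-V/def2-TZVP.

How often such an estimate holds was counted on some computed cases of the class; for further cases it may hold less often.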